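At the reactant end of the path stands the open-chain species `CO[C:5](=[CH2:2])[CH-:3][N+:1](CC(C)C)=[CH2:9]`. Its reacting skeleton is a chain of five atoms: C2, C5, C3, N1 and C9. C2 is a terminal methylene carbon, joined by a double bond to C5. C5 also carries the methoxy group and a single bond to C3. C3 bears one hydrogen and the formal negative charge, and it is bonded to N1. N1 bears the formal positive charge and the isobutyl group, and a double bond joins it to C9, the second terminal methylene carbon. The two formal charges stand on neighbouring atoms, and the species as a whole is neutral.

The step is drawn as `CO[C:5](=[CH2:2])[CH-:3][N+:1](CC(C)C)=[CH2:9]>>CO[C:5]1=[CH:3][N:1](CC(C)C)[CH2:9][CH2:2]1`. The step drawn here, read from left to right, is a 1,5-electrocyclisation of a C-vinyl azomethine ylide. The product `CO[C:5]1=[CH:3][N:1](CC(C)C)[CH2:9][CH2:2]1` has a five-membered ring and no formal charges. The ring atoms are N1, C3, C5, C2 and C9, in that order around the ring. One bond forms in the drawing, C9-C2, and none breaks. The drawn pattern of the remaining bonds shifts as well: C3-C5 rises to a double bond, C5-C2 drops to a single bond, and N1-C9 drops to a single bond. The methoxy group stays on C5, and the isobutyl group stays on N1.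

What follows is electronic energy at B3LYP-D3(BJ)/def2-SVP in the gas phase, with each barrier counted from the minimum at the reactant end of the path, wherever nothing else is named. By bond order is meant the Wiberg bond order in the IAO basis. The atoms to watch along the path are C9 and C2, the two ends of the chain. Once 1% of the stretch of the path in which the bonds change lies behind, the electronic energy at B3LYP-D3(BJ)/def2-SVP in the gas phase has come to 5.4 kcal/mol above the minimum at the reactant end of the path; C9-C2 measures 2.92 Å (bond order 0.19).

Where does the transition state lie? The transition state lies at 41% of the stretch of the path in which the bonds change. How high is the barrier? The climb comes out as a 10.4 kcal/mol barrier above the minimum at the reactant end of the path, in electronic energy at B3LYP-D3(BJ)/def2-SVP in the gas phase, set beside a 10.3 kcal/mol barrier above the minimum at the reactant end of the path, in electronic energy at ωB97M-V/def2-TZVP//B3LYP-D3(BJ)/def2-SVP in the gas phase. How far has the bond change come at the transition state? Judged by how far the bond change has come at the transition state, 32% (under 40% early, over 60% late), the transition state is early; the per cent of the stretch says where it lies on the way, which is another measure. At what point of the stretch has C9-C2 reached the middle of its change? C9-C2 is half changed at 54% of the stretch of the path in which the bonds change. Along the path the bonds change in one stage.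

Attention returns to the C9-C2 distance. Once 98% of the stretch of the path in which the bonds change lies behind, the electronic energy at B3LYP-D3(BJ)/def2-SVP in the gas phase has come to 22.7 kcal/mol below the minimum at the reactant end of the path; C9-C2 measures 1.70 Å (bond order 0.96). From the point at 98% of that stretch the energy has 14.6 kcal/mol yet to fall to the minimum at the product end of the path. The step has a reaction energy that comes to -37.3 kcal/mol between the minima at the two ends of the path, in electronic energy at B3LYP-D3(BJ)/def2-SVP in the gas phase.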